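`c1cncc([C:8]([C:2]2=[C:3]([CH3:5])CCC2)=[O:7])c1`

The bonds to be made and broken, H5-O7 and H5-C5, stand in the reaction as drawn: `c1cncc([C:8]([C:2]2=[C:3]([CH3:5])CCC2)=[O:7])c1>>c1cncc(/[C:8](=[C:2]2\CCC[C:3]2=[CH2:5])[OH:7])c1`.

As drawn, from left to right, this step is a [1,5] sigmatropic shift of hydrogen from a methyl group, cis to the carbonyl group, to the oxygen of an enone or enal, giving a dienol.

What is the reactant? It is the ketone `[CH3:5][C:3]1=[C:2]([C:8](=[O:7])c2cccnc2)CCC1`. The carbonyl carbon C8 holds O7 by a double bond and carries two carbon substituents: a pyridine ring, joined through the ring carbon two bonds from its nitrogen, and C2 of a five-membered carbocycle. C2 and C3 share the double bond of that carbocycle, and its other three atoms are methylene groups. C3 carries the methyl carbon C5, and H5 is one of the three hydrogens on C5.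

Which atoms lie between the two ends of the shift? O7, C8, C2, C3 and C5 form an unbroken chain, with O7 and C5 at its ends. H5-C5 breaks at one end and H5-O7 forms at the other.

What happens along the chain? C5-C3 rises to a double bond and C3-C2 drops to a single bond. C2-C8 rises to a double bond and C8-O7 drops to a single bond.

What is new in the product? In `[CH2:5]=[C:3]1CCC/[C:2]1=[C:8](/[OH:7])c1cccnc1`, C8 bears a hydroxyl group, made of O7 and the former H5, and C3 bears C5 as a methylene end.

Measured from the reactant at its lowest located minimum, the two barriers share one level, B3LYP-D3(BJ)/def2-SVP, which also gave geometries and harmonic frequencies; the gas counts as ideal, 1 atm, 298.15 K; in this class one molecule passes through the saddle point. A free energy of activation holds more than the electronic barrier: the changes in zero-point energy and thermal enthalpy, and the entropy change times minus the temperature. This step shows 27.3 kcal/mol as electronic barrier and 25.7 kcal/mol in free energy, hence a correction of -1.6 kcal/mol. 225 of this class's steps give a median correction of -1.6 kcal/mol; their middle four fifths span -2.0 kcal/mol to -1.2 kcal/mol; the step told here lies inside that range. Once 1.6 kcal/mol was taken off, the electronic barrier came within the margin, 0.4 kcal/mol, of the barrier in free energy in at least four of five counted steps; estimate a further step likewise. Here: 25.7 kcal/mol with the median correction, 25.7 kcal/mol by the calculation: 0.0 kcal/mol apart, inside the margin.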